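Take a look, all of you, at what sits on the reacting atoms in `[CH:7]#[N+:6][CH2-:2].c1cc([C:4]#[CH:9])ccn1>>c1cc([C:4]2=[CH:9][CH:7]=[N:6][CH2:2]2)ccn1`. The left-hand molecule, `[CH:7]#[N+:6][CH2-:2]`, is a chain of three heavy atoms and carries no substituent at all: C7 bears one hydrogen, C2 bears two, and N6 stands between them. What charges do you see? N6 is drawn with a positive charge and C2 with a negative one. The right-hand molecule, `[CH:9]#[C:4]c1ccncc1`, ends in C9, a terminal carbon with one hydrogen. Next to it stands C4, which bears no hydrogen. What hangs on C4? A pyridine ring, joined through the ring carbon opposite the ring nitrogen. So one group stands on a reacting atom in this step, and that is the pyridine ring on C4, while C9, C7 and C2 carry hydrogen alone.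

As drawn, from left to right, this step is a 1,3-dipolar cycloaddition of a nitrile ylide to an alkyne.

Now, what has to change on the way to `[CH:7]1=[N:6][CH2:2][C:4](c2ccncc2)=[CH:9]1`? Two bonds form, C7-C9 and C2-C4. As drawn, no bond breaks. Which end of the ylide meets which end of the alkyne? C7, the carbon with one hydrogen, binds C9, the terminal carbon of the alkyne. C2, the methylene end, binds C4, the carbon that bears the pyridine ring. What becomes of the alkyne's own bond? C9-C4 is triple in the alkyne and double in the product. N6-C7 likewise goes from triple to double, while N6-C2 is drawn as a single bond on both sides of the arrow.

The product holds a new five-membered ring. Can you walk round it? Start at C4, go on to C9, then C7, then N6, then C2, and you are back at C4. The pyridine ring still stands on C4, which is now a ring atom with a double bond to C9. C9 and C7 each keep their one hydrogen, and C2 keeps its two, as a methylene group between N6 and C4.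

Energies are electronic, at B3LYP-D3(BJ)/def2-SVP in the gas phase, counted from the complex of the two partners; how far a bond has come means the share made of its change in Wiberg bond order between the path's two ends. The barrier comes to 8.0 kcal/mol, the reaction energy to -90.0 kcal/mol. The saddle point in numbers: C7-C9 2.31 Å (bond order 0.27) and C2-C4 2.62 Å (bond order 0.16). On the mean the two forming bonds have come 19% of their way at the saddle point; the 47 steps of its class computed alike show a median of 16%, eight of ten between 14% and 20%: this step lies at the upper edge of that span, within a point of its end. These steps split at their median reaction energy, -91.4 kcal/mol: the more downhill half has its saddle points at a median of 16%, the other half at 17%: within a point of each other: in this class the two halves do not part; this step is of the less downhill half. The 116 classes computed alike, cut in three by their median reaction energies: in the most downhill third (-107.7 kcal/mol to -31.9 kcal/mol) the classes' saddle points lie at a median of 27%, in the middle third at 40%, in the third at the uphill end (-6.0 kcal/mol to +37.8 kcal/mol) at 51%; this step's class, at -91.4 kcal/mol, is of the first third; for related steps textbooks know this direction, the more downhill the earlier the saddle point, as the Hammond postulate. A next step of this step's class has 4 points to allow for around the class's median: eight of ten or more of its steps keep within that.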